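What does each of the two reactions below do to its bonds, and what does the calculation give for the climb from the start to the saddle point in each?

The first reaction is `C=[N:7][C:12]1=[N:8][CH2:14]1.N=[C:16]=[O:11]>>[H]/N=[C:16](\[O:11][CH2:14][C:12]#[N:8])[N:7]=C`, and the second reaction is `[H]/[N:3]=[CH:10]\O.C1[C:1](=[NH:9])[CH2:5]1>>O[CH:10]([NH2:3])[CH2:5]C[C:1]#[N:9]`.

Take the named atoms of the first reaction in turn. C12 is a carbon of a three-membered ring, joined by a double bond to the ring nitrogen N8 and by a single bond to the ring methylene carbon C14. N8 and C14 are joined by a single bond, which closes the ring. N7 sits outside the ring on C12 and carries a double bond to an unlabelled methylene end. In the partner, C16 is the central carbon of a chain of three heavy atoms, with a double bond to the terminal oxygen O11 and a double bond to an unlabelled nitrogen that bears a hydrogen.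

Now the named atoms of the second reaction. N3 is the nitrogen of a carbon-nitrogen double bond and carries a hydrogen. C10 stands at the other end of that double bond and bears a hydroxyl group and a hydrogen of its own. The partner is again a three-membered ring, here of carbon atoms alone: C1 and C5 are two of its members, and the third is an unlabelled methylene carbon. C5 is a methylene carbon too. C1 bears a double bond to N9 outside the ring, and H9 is the hydrogen on N9.

Next come the changes in the first reaction. C16-N7 forms, and C14-O11 forms. C14-N8 breaks, which opens the three-membered ring, and N7-C12 breaks, which parts N7 from its ring carbon. C16-O11 drops to a single bond. C12-N8 rises to a triple bond, and a cyano group stands where the ring stood. In the product, C14 lies between O11 and the cyano carbon C12, and C16 carries O11, N7 and the unlabelled nitrogen with its hydrogen. N7 keeps its double bond to the methylene end.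

The second reaction changes a different set of bonds. C10-C5 forms, and N3-H9 forms. C5-C1 breaks, which opens the three-membered ring, and N9-H9 breaks, which takes H9 away from N9 and over to N3. C1-N9 rises to a triple bond, again a cyano group. C10-N3 drops to a single bond. In the product, C10 carries the hydroxyl group, its own hydrogen, an amino group built on N3, and a chain that runs through C5 and the unlabelled methylene carbon to the cyano carbon C1.

The reacting atoms of the first reaction form a ring of six atoms at the saddle point. These six are N7, C12, N8, C14, O11 and C16. The reacting atoms of the second reaction also form a ring of six atoms at the saddle point. These six are C10, N3, H9, N9, C1 and C5.

The two drawings share a plot: each opens a three-membered ring and each ends with a cyano group on an open chain. They part in the details. The carbon-nitrogen double bond that becomes the cyano group lies inside the ring in the first reaction and outside it in the second. The new bonds of the first reaction join carbon to nitrogen and carbon to oxygen, and those of the second reaction join carbon to carbon and nitrogen to hydrogen.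

Read across the two drawings, one or more of the bonds that form or break in the second reaction end at a hydrogen atom, in the first reaction none does; both start from two molecules and end as one; the two are paired because their electronic barriers lie within 5.0 kcal/mol, their heavy atoms within three, they share no molecule and are not of one class.

In the drawing of the first reaction the hydrogens sit on the methylene end, on C14 and on the unlabelled nitrogen of the partner, and each stays where it is. In the drawing of the second reaction the hydrogens sit on N3, C10, the hydroxyl oxygen, N9, C5 and the unlabelled ring carbon, and H9 alone changes its place.

Each barrier is counted from the separated molecules; all stand at ωB97M-V/def2-TZVP on geometries from B3LYP-D3(BJ)/def2-SVP in the gas phase. Zero-point and thermal terms come from a frequency calculation at B3LYP-D3(BJ)/def2-SVP, at 298.15 K.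

For the first reaction, in kcal/mol: 40.0 in electronic energy, 41.9 with zero-point energy, 40.7 as an enthalpy, 54.0 as a free energy (harmonic, 1 atm), 52.2 as a free energy (low modes after Grimme, 1 M).

For the second reaction, in kcal/mol: 36.4 in electronic energy, 34.3 with zero-point energy, 34.0 as an enthalpy, 45.9 as a free energy (harmonic, 1 atm), 44.1 as a free energy (low modes after Grimme, 1 M).

Moving the standard state from 1 atm to 1 M lowers both free-energy barriers by 1.9 kcal/mol at 298.15 K (RT ln 24.46): in each reaction two molecules become one saddle point. What is left of the last step once the standard state is set aside, +0.1 in the first reaction and +0.1 kcal/mol in the second, is the low modes' treatment after Grimme.

The first reaction's barrier is the higher in both: by 3.6 kcal/mol in electronic energy and by 8.1 kcal/mol in free energy (low modes after Grimme, 1 M), a gap wider by 4.5 kcal/mol. Zero-point energy changes the first reaction's barrier less the second's by +4.0, the step to enthalpy by -0.9, the step to free energy by +1.4 and the last step by 0.0 kcal/mol; a plus raises the first reaction's barrier against the second's. The largest of the four parts is that of zero-point energy; among pairs of this kind (a hydrogen at the changing bonds in one reaction alone; both from two molecules to one) chosen as this one is, computed alike, in which one step leads at all, it is that step in 57 of every 100; zero-point energy and the step to enthalpy pull against each other. With zero-point energy the second reaction's barrier changes by -2.1 and the first reaction's by +1.9 kcal/mol: the lower step is the second reaction's.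

N9-H9, the bond that breaks in the second reaction, sits outside the three-membered ring of the drawing, on the nitrogen that carries the double bond to C1.

Counted off the drawings, the first reaction has five bonds to hydrogen at its start and the second eight. Above 2,500 cm-1 the first reaction has five modes in the two separate molecules and five at the saddle point, the second eight and seven; in both the first count equals the number of bonds to hydrogen atoms; N9-H9, the one bond to hydrogen that breaks in the second reaction, stands beside one such mode that is missing at its saddle point; the first reaction has no bond to hydrogen that breaks and keeps every such mode. Of the two zero-point steps the modes above 2,500 cm-1 give +0.3 in the first reaction and -4.9 kcal/mol in the second, the lower in the second reaction; all other modes together give +1.6 in the first and +2.8 kcal/mol in the second.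

In this pair, as in 67 of 100 of its kind, the lower zero-point step is that of the reaction with a hydrogen among the atoms whose bonds form or break; here every pair of the kind is counted, whichever step leads, and only the two zero-point steps are compared. The modes above 2,500 cm-1 are the stretches of the bonds to hydrogen; in the second reaction the hydrogen whose bond breaks has no such stretch at the saddle point, and that stretch's zero-point energy comes off the barrier; the modes above 2,500 cm-1 put 5.2 kcal/mol between the two zero-point steps, and all other modes together close 1.2 kcal/mol of that gap again.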